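Start with what the drawings show. The first partner, `[BH3-:8][NH3+:2]`, is a boron joined to a nitrogen; B8 carries a formal negative charge and hydrogens, among them H8, and N2 carries a formal positive charge and hydrogens, among them H2. The second partner, `c1ccc(/[CH:7]=[N:4]/c2ncco2)cc1`, has a carbon-nitrogen double bond. Its carbon C7 bears a phenyl ring and one hydrogen. Its nitrogen N4 is attached to the ring carbon of an oxazole that lies between the ring oxygen and the ring nitrogen.

The products are `[BH2:8][NH2:2]` and `c1ccc([CH2:7][NH:4]c2ncco2)cc1`. Reading one side against the other, both hydrogens change owners. B8-H8 breaks and H8-C7 forms. H2-N2 breaks and H2-N4 forms. C7-N4 drops to a single bond, and the product is a benzylic amine still carrying its oxazole. What remains of the first partner is a boron and a nitrogen with two hydrogens each.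

That leaves the questions a drawing cannot settle. Do the two hydrogens cross in one event or in two? Where on the path does the top of the hill lie? How high is it?

Two conventions come in here. For the energies, the level is B3LYP-D3(BJ)/def2-SVP in the gas phase and the energies are given in electronic energy, unless something else is named; a barrier is counted from the complex of the two partners. For the bonds, by bond order is meant the Wiberg bond order in the IAO basis, by charge the IAO charge.

The place to look on the reactant side is the pair of gaps that the hydrogens have to cross, from H8 to C7 and from H2 to N4, set against the two bonds that still hold them. In the calculation, 27% into the stretch of the path in which the bonds change, the electronic energy at B3LYP-D3(BJ)/def2-SVP in the gas phase stands at 9.2 kcal/mol above the complex of the two partners; H2-N4 is 1.74 Å long (bond order 0.11), H8-C7 is 1.91 Å long (0.09), H2-N2 is 1.05 Å long (0.79), B8-H8 is 1.23 Å long (0.86).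

Next comes the top itself. Its position is clear: the transition state lies at 56% of the stretch of the path in which the bonds change. On the boron side, B8-H8 and H8-C7 are about equally far along at the transition state, and on the nitrogen side, H2-N2 and H2-N4 are about equally far along at the transition state. Comparing the two transfers, at the transition state, B8-H8 is further along than H2-N4. As to one event or two, along the path the bonds change in one stage.

Beyond the top, the same four distances are worth reading again, now asking which atom each hydrogen belongs to. The computed path shows that 74% into the stretch of the path in which the bonds change, the electronic energy at B3LYP-D3(BJ)/def2-SVP in the gas phase stands at 0.3 kcal/mol above the complex of the two partners; H2-N4 is 1.06 Å long (bond order 0.72), H8-C7 is 1.15 Å long (0.76), H2-N2 is 1.58 Å long (0.17), B8-H8 is 1.63 Å long (0.17).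

What is left is the height of the hill. The path's own top corresponds to a 15.4 kcal/mol barrier in electronic energy above the complex of the two partners at B3LYP-D3(BJ)/def2-SVP in the gas phase. A single-point energy on the same geometries yields a 17.5 kcal/mol barrier in electronic energy above the complex of the two partners at ωB97M-V/def2-TZVP//B3LYP-D3(BJ)/def2-SVP in the gas phase.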